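Notes to self on the cycloaddition of `COC(=O)[c:3]1c(=O)o[cH:5][cH:2][cH:4]1` with `C1[CH:1]=[CH:9]1`, giving `COC(=O)[C@@:3]12C(=O)O[C@@H:5]([CH:2]=[CH:4]1)[C@H:9]1C[C@@H:1]21`.

Bonds to make: C3-C1 forms and C5-C9 forms. No bond is cut outright in the drawn structures; what goes is double-bond character. C1-C9, the ring double bond of the three-membered partner, drops to a single bond. In the six-membered lactone ring, C3-C4 drops to a single bond and C2-C5 drops to a single bond, while C4-C2 rises to a double bond. So the four-carbon chain running C3, C4, C2, C5 takes up the two alkene carbons, and a new six-membered carbon ring closes, made of C3, C4, C2, C5, C9 and C1.

Who carries what: C3 bears the methyl ester group and is also bonded to the lactone carbonyl carbon. C5 carries one hydrogen and is bonded to the ring oxygen. The two ends of the chain are therefore different atoms in different surroundings, whereas C1 and C9 are equivalent in the free cyclopropene. In the product the lactone unit bridges C3 and C5, and the three-membered ring survives, fused along C1-C9.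

Questions to carry along the path. Does the path have one stage, or is there a stop on the way? Where along the bond changes does the top of the hill lie? How long are the two forming bonds at the top, and how much bond order do they have there? How high is the top? And what do the two bonds look like at the product end?

Conventions, so I do not mix things up later: unless something else is named, an energy here is an electronic energy at B3LYP-D3(BJ)/def2-SVP in the gas phase, and a barrier is counted from the complex of the two partners; bond orders are Wiberg bond orders in the IAO basis.

On the shape of the path, the calculation gives a plain answer: the path runs in one stage.

Now the top of the hill. The things to look at there are the two carbon-carbon gaps between the partners and the bond order in each. According to the calculation, 38% into the stretch of the path in which the bonds change, the electronic energy at B3LYP-D3(BJ)/def2-SVP in the gas phase stands at 10.7 kcal/mol above the complex of the two partners; C3-C1 is 2.35 Å long (bond order 0.25), C5-C9 is 2.25 Å long (0.31). On how to class that position, judged by how far the bond changes have come, the transition state is early.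

The height itself, written out for the record, comes to a barrier of 10.7 kcal/mol in electronic energy above the complex of the two partners at B3LYP-D3(BJ)/def2-SVP in the gas phase. Single points with the second functional on the same geometries give a barrier of 12.5 kcal/mol in electronic energy above the complex of the two partners at ωB97M-V/def2-TZVP//B3LYP-D3(BJ)/def2-SVP in the gas phase.

For the midpoint of each new bond, the calculation says that C3-C1 reaches half of its change at 56% of the stretch of the path in which the bonds change, and that C5-C9 reaches half of its change at 50% of that stretch.

What remains is the product end of the stretch. Look again at the same two distances, now as ring bonds of the tricyclic product, and at the energy relative to the starting complex. By the calculation, 99% into the stretch of the path in which the bonds change, the electronic energy at B3LYP-D3(BJ)/def2-SVP in the gas phase stands at -34.6 kcal/mol above the complex of the two partners; C3-C1 is 1.70 Å long (bond order 0.87), C5-C9 is 1.58 Å long (0.95).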